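In `CC[N+:5](=[CH2:7])[O-:3].N#CC[N:8]=[CH2:9]>>CC[N:5]1[CH2:7][CH2:9][N:8](CC#N)[O:3]1`, the bonds to be made are C7-C9 and O3-N8; on the breaking side, N5-C7 drops to a single bond and C9-N8 drops to a single bond. The step drawn here, read from left to right, is a 1,3-dipolar cycloaddition of a nitrone to an imine. This way round is one of two ways in which these two partners could add; calculation alone does not settle which way such partners take in an experiment. The nitrone `[CH2:7]=[N+:5]([O-:3])CC` has a formal positive charge on N5, which also carries an ethyl group. O3 is bonded to N5 and carries a formal negative charge, and C7 is a methylene end doubly bonded to N5. The imine `[CH2:9]=[N:8]CC#N` has its own methylene end, C9, doubly bonded to N8, and N8 bears a cyanomethyl group. The step passes through an endo transition state, in which the reacting atoms form a ring of five atoms. The product `CC[N:5]1[CH2:7][CH2:9][N:8](CC#N)[O:3]1` has a new five-membered ring, in which O3 stands between the two nitrogens and C7 and C9 form a two-carbon bridge joining them. N5 now bears the ethyl group and N8 the cyanomethyl group, and the ring is drawn with no formal charge on any atom. Electronic energies in the gas phase, barriers from the separated molecules; both levels on geometries from B3LYP-D3(BJ)/def2-SVP. The barrier of this step: 13.7 kcal/mol at B3LYP-D3(BJ)/def2-SVP; 21.1 kcal/mol at ωB97M-V/def2-TZVP; the move, +7.4 kcal/mol. The median move among 65 steps of its class computed alike is +3.3 kcal/mol; eight of ten are found in the span from +2.1 kcal/mol to +4.5 kcal/mol: this step lies over the upper end of that span. The class's median added to the barrier at B3LYP-D3(BJ)/def2-SVP estimates the barrier at ωB97M-V/def2-TZVP for a next step computed alike, 1.2 kcal/mol being the allowance: among the steps counted the allowance covered eight of ten or more. Before anything is added, this step's two barriers stand 7.4 kcal/mol apart; the sum comes to 17.0 kcal/mol with the median, 4.1 kcal/mol away: outside the allowance. This step is not among the 65 steps counted.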